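`F[C:9]([CH:2]=[CH2:8])=[CH2:3].CC(C)C(=O)[CH:6]=[CH2:5]`

I start with what stays put. Both reactions use the same ketone, `[CH2:5]=[CH:6]C(=O)C(C)C`, and its double bond C6-C5 is the one that reacts. Both use the same four-carbon chain in the diene: C8, C2, C9, C3. Here is the fluoro reaction as drawn: `F[C:9]([CH:2]=[CH2:8])=[CH2:3].CC(C)C(=O)[CH:6]=[CH2:5]>>CC(C)C(=O)[C@H:6]1[CH2:8][CH:2]=[C:9](F)[CH2:3][CH2:5]1`. The methyl reaction has this diene in place of the fluoro one: `C[C:9]([CH:2]=[CH2:8])=[CH2:3]`.

I read the drawing. Two bonds form, C8-C6 and C3-C5. The product holds a six-membered ring. C6-C5 drops to a single bond. C8-C2 drops to a single bond, and so does C9-C3. C2-C9 rises to a double bond.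

Now the one change. The group on C9 is fluoro in one reaction and methyl in the other. Neither of the two new bonds touches C9. C9 sits next to C3, and C3 gains a new bond. So the change sits one atom away from a bond-forming carbon. That gives me two questions. What does the swap do to the barrier? What happens at C3?

I need energies for the barrier. What follows is electronic energy at ωB97M-V/def2-TZVP on geometries from B3LYP-D3(BJ)/def2-SVP in the gas phase, with each barrier counted from the separated molecules, wherever nothing else is named. For the swap of the group on C9, going from the methyl member to the fluoro member raises the barrier in electronic energy above the separated molecules at ωB97M-V/def2-TZVP//B3LYP-D3(BJ)/def2-SVP in the gas phase by 1.7 kcal/mol, from 14.6 kcal/mol to 16.3 kcal/mol.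

I turn to the transition states. By bond order is meant the Wiberg bond order in the IAO basis, by charge the IAO charge, at B3LYP-D3(BJ)/def2-SVP. Each one is endo, with the ketone's carbonyl group s-cis to the double bond C6-C5 and the reacting atoms in a ring of six atoms.

I take C3-C5 up next, as C3 is the neighbour of C9. How far has it come, set against C8-C6? At the transition state of the fluoro member, C8-C6 is less advanced than C3-C5. Now the other member: at the transition state of the methyl member, C8-C6 is less advanced than C3-C5. Where do these saddle points stand on the path? The transition state is early in both members.

I check the remaining measures of progress and charge. The two members are about the same in the mean share of their change in bond order that the two forming bonds have made, the charge on C8, the charge on C6, the charge on C5 and the synchronicity, all at the transition state.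

Where does the step end? The reaction energy in electronic energy between the separate, relaxed molecules of the two sides at ωB97M-V/def2-TZVP//B3LYP-D3(BJ)/def2-SVP in the gas phase for the methyl member, -47.0 kcal/mol, and that for the fluoro member, -46.9 kcal/mol, are about the same.

I also want the barrier on the geometry's own method. The barrier in electronic energy above the separated molecules at B3LYP-D3(BJ)/def2-SVP in the gas phase for the methyl member, 7.2 kcal/mol, is lower than that for the fluoro member, 9.2 kcal/mol.

C3 is still open, and I go back to it. What charge does it carry in each member? The charge on C3 at the transition state of the fluoro member, -0.30 e, is more negative than that at the transition state of the methyl member, -0.25 e.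

Does the charge on C3 go along with the barrier in this pair?

In this pair the lower barrier in electronic energy above the separated molecules at ωB97M-V/def2-TZVP//B3LYP-D3(BJ)/def2-SVP in the gas phase goes with the less negative charge on C3 at the transition state.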